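`Fc1ccccc1-[c:2]1nc[cH:3][n:6][n:5]1.C1CC1[C:1]#[CH:7]`

The bonds to be made are C2-C1 and C3-C7, and the bonds to be broken are C2-N5 and N6-C3, in the reaction as drawn: `Fc1ccccc1-[c:2]1nc[cH:3][n:6][n:5]1.C1CC1[C:1]#[CH:7]>>Fc1ccccc1-[c:2]1nc[cH:3][cH:7][c:1]1C1CC1.[N:6]#[N:5]`. As drawn, from left to right, this step is a Diels-Alder reaction of a triazine or pyridazine with an alkyne in which dinitrogen leaves in the same kinetic step. From the saddle point the path followed at this level leads down to the aromatic ring and dinitrogen and passes the bicyclic adduct's geometry without stopping at a minimum. One reactant is the triazine `Fc1ccccc1-[c:2]1nc[cH:3][n:6][n:5]1`, a six-membered ring of three nitrogen and three carbon atoms. Going round the ring from C2, one meets an unlabelled nitrogen, an unlabelled carbon, C3, N6 and N5, and N5 is bonded back to C2. C2 and C3 are separated by two ring atoms on each path round the ring. C2 carries an ortho-fluorophenyl group and C3 carries a hydrogen, while the neighbouring N5 and N6 bear no substituent. The other reactant is the terminal alkyne `[CH:7]#[C:1]C1CC1`, with C1-C7 as its triple bond. C7 carries a hydrogen and C1 a cyclopropyl group. As drawn, the cyclopropyl-bearing C1 bonds to the aryl-bearing C2, and the hydrogen-bearing C7 bonds to C3. N5 and N6 end as the dinitrogen `N#N`, with a triple bond between them. What is new in `Fc1ccccc1-[c:2]1nc[cH:3][cH:7][c:1]1C1CC1` is a pyridine ring containing C1-C7 as a ring bond: C1 bears the cyclopropyl group next to the ortho-fluorophenyl group on C2, and C7 and C3 each bear a hydrogen. Measured from the separated molecules, the two barriers share one level, B3LYP-D3(BJ)/def2-SVP in the gas phase, which also gave geometries and harmonic frequencies; in this class two molecules meet at the saddle point. At absolute zero the vibrations still hold energy, the zero-point energy; its change up to the saddle point corrects the electronic barrier. This step has an electronic barrier of 16.5 kcal/mol; with zero-point energy it stands at 17.4 kcal/mol: a correction of +0.9 kcal/mol. The median of the corrections over 296 counted steps of this class is +0.8 kcal/mol; between +0.5 kcal/mol and +1.1 kcal/mol lie four of five; the step told here lies inside that range. With only the electronic barrier of a further step in hand: add 0.8 kcal/mol, keep 0.3 kcal/mol as margin; at least four of five counted steps lay inside. Tried on this step: 16.5 kcal/mol and 0.8 kcal/mol add up to 17.3 kcal/mol; the calculation gives 17.4 kcal/mol: 0.1 kcal/mol off, inside the margin.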